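How high is the barrier when this azide meets this alkyne, and how far does that number depend on the level of theory?

Start with the drawing: `CC[N:2]=[N+:3]=[N-:8].COC(=O)OC[C:1]#[CH:5]>>CC[n:2]1[n:3][n:8][c:1](COC(=O)OC)[cH:5]1`. On the azide, N2 carries the ethyl group, N3 is the middle nitrogen, and N8 is the free end of the chain. On the alkyne, C1 carries a methylene group bearing the methyl carbonate, and C5 is the terminal carbon with its hydrogen. Two bonds form: N2-C5 and N8-C1. So the nitrogen with the ethyl group ends up bonded to the carbon with the hydrogen, and N2, N3, N8, C1 and C5 make up the five-membered ring of the product. The step drawn here, read from left to right, is a 1,3-dipolar cycloaddition of an azide to an alkyne.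

The saddle point of this step and the minima on both sides were optimised at B3LYP-D3(BJ)/def2-SVP, and each of the other levels here is a single point on those geometries. Two questions are open. How high is the barrier at each level? And how far does each number stand from the one at the level of the geometry?

For the energies, note that what follows is electronic energy at B3LYP-D3(BJ)/def2-SVP in the gas phase, with each barrier counted from the separated molecules, wherever nothing else is named. For the saddle point of this ring closure, the calculation gives an 11.6 kcal/mol barrier in electronic energy above the separated molecules at B3LYP-D3(BJ)/def2-SVP in the gas phase. We take the single points one basis set after another, then one functional after another. The first yields a 16.2 kcal/mol barrier in electronic energy above the separated molecules at B3LYP/6-31G(d)//B3LYP-D3(BJ)/def2-SVP in the gas phase. The second comes to a 17.1 kcal/mol barrier in electronic energy above the separated molecules at B3LYP/def2-SVP//B3LYP-D3(BJ)/def2-SVP in the gas phase. The third has a 16.9 kcal/mol barrier in electronic energy above the separated molecules at M06-2X/6-311+G(d,p)//B3LYP-D3(BJ)/def2-SVP in the gas phase. The fourth has a 17.0 kcal/mol barrier in electronic energy above the separated molecules at ωB97M-V/def2-TZVP//B3LYP-D3(BJ)/def2-SVP in the gas phase.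

Now look at the whole step, from the azide and the alkyne to the finished ring. The optimised structures have a -79.8 kcal/mol reaction energy in electronic energy between the separate, relaxed molecules of the two sides at B3LYP-D3(BJ)/def2-SVP in the gas phase. In the same order, the single points yield a -75.1 kcal/mol reaction energy in electronic energy between the separate, relaxed molecules of the two sides at B3LYP/6-31G(d)//B3LYP-D3(BJ)/def2-SVP in the gas phase and a -74.1 kcal/mol reaction energy in electronic energy between the separate, relaxed molecules of the two sides at B3LYP/def2-SVP//B3LYP-D3(BJ)/def2-SVP in the gas phase. The remaining two yield a -79.2 kcal/mol reaction energy in electronic energy between the separate, relaxed molecules of the two sides at M06-2X/6-311+G(d,p)//B3LYP-D3(BJ)/def2-SVP in the gas phase and a -79.7 kcal/mol reaction energy in electronic energy between the separate, relaxed molecules of the two sides at ωB97M-V/def2-TZVP//B3LYP-D3(BJ)/def2-SVP in the gas phase.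

That leaves the second question, taken for the barrier and in the same order. For the first single point, from B3LYP-D3(BJ)/def2-SVP to B3LYP/6-31G(d)//B3LYP-D3(BJ)/def2-SVP the barrier, counted from the separated molecules, rises by 4.6 kcal/mol; both barriers are in electronic energy in the gas phase. Next, at B3LYP-D3(BJ)/def2-SVP, in electronic energy, the D3(BJ) dispersion term lowers the barrier, counted from the separated molecules, by 5.5 kcal/mol. For the next single point, from B3LYP-D3(BJ)/def2-SVP to M06-2X/6-311+G(d,p)//B3LYP-D3(BJ)/def2-SVP the barrier, counted from the separated molecules, rises by 5.3 kcal/mol; both barriers are in electronic energy in the gas phase. And for the last one, from B3LYP-D3(BJ)/def2-SVP to ωB97M-V/def2-TZVP//B3LYP-D3(BJ)/def2-SVP the barrier, counted from the separated molecules, rises by 5.4 kcal/mol; both barriers are in electronic energy in the gas phase.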